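Start with the groups around the reacting atoms in `CO[C:2](=[O:6])[CH-:3][N+:5]#[C:7]c1cccnc1>>CO[c:2]1[o:6][c:7](-c2cccnc2)[n:5][cH:3]1`. As drawn, from left to right, this step is a ring closure of a C-acyl nitrile ylide to an oxazole. What sits on C7? You find a pyridine ring there, attached through a ring carbon one atom removed from a carbon that touches the ring nitrogen. In the reactant, C7 is triply bonded to N5, and N5 carries the formal positive charge. What is on the other side of N5? That is C3, which bears one hydrogen and the formal negative charge. C3 is bonded to C2, the carbonyl carbon of a methyl ester, where C2 is double-bonded to O6 and also carries the methoxy group. Now look at the other side of the arrow. The product is a neutral five-membered ring, an oxazole, with no formal charges left. Which bond is new? The C7-O6 bond forms and closes the ring. Which bond is gone? You can look for one, but no bond breaks in this step. Three drawn bonds change their order instead: C7-N5 drops to a double bond, C2-O6 drops to a single bond, and C3-C2 rises to a double bond. All energies are electronic energies in the gas phase; each reaction energy is taken between the reactant and the product, each at its lowest located minimum; both levels are run on one set of geometries, from B3LYP-D3(BJ)/def2-SVP. From B3LYP-D3(BJ)/def2-SVP to ωB97M-V/def2-TZVP this step's reaction energy goes from -24.4 kcal/mol to -31.5 kcal/mol; that is a shift of -7.1 kcal/mol. In this class, with 54 steps counted, the median shift is -7.9 kcal/mol, with eight of ten between -8.7 kcal/mol and -6.6 kcal/mol; this step, one of those counted, lies inside that span. With a further step of this class in hand, the reaction energy at ωB97M-V/def2-TZVP is estimated as the one at B3LYP-D3(BJ)/def2-SVP less 7.9 kcal/mol, give or take 1.3 kcal/mol, as far as that span reaches from the median; what the margin covers is the shift's spread among the counted steps, not the error of either level. This step by the rule: -24.4 kcal/mol less 7.9 kcal/mol comes to -32.3 kcal/mol; at ωB97M-V/def2-TZVP the calculation gives -31.5 kcal/mol, a gap of 0.8 kcal/mol, inside the margin; taken over unchanged, the value at B3LYP-D3(BJ)/def2-SVP would lie 7.1 kcal/mol from the one at ωB97M-V/def2-TZVP.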